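`C[C:8](C)=[C:4]=O.Cl[C:5]#[CH:2]>>C[C:8]1(C)[C:4](=O)[CH:2]=[C:5]1Cl`

`C[C:8](C)=[C:4]=O.COC[C:5]#[CH:2]>>COC[C:5]1=[CH:2][C:4](=O)[C:8]1(C)C`

Read from left to right, both reactions drawn here are of one class: each is a [2+2] cycloaddition of a ketene with an alkyne to a cyclobutenone.

The single change between the two structures lies on C5 of the alkyne: the chloro member carries a chlorine atom there, and the methoxymethyl member carries a methoxymethyl group, attached through its methylene carbon. C5 is itself a reacting atom that gains a bond, and the changed group stands directly on it. The rest of the drawing is common to both members. The ketene has two methyl groups on C8, and C4, its central carbon, bears the oxygen. The alkyne is terminal: C2 carries its hydrogen, C5 the varied group. Two bonds form in each reaction, C8-C5 and C4-C2, and no bond breaks outright. The ketene's C8-C4 double bond drops to a single bond, and the alkyne's C2-C5 triple bond drops to a double bond. The new four-membered ring runs C8, C4, C2, C5. In each product C4 is the ring's carbonyl carbon, C8 is a ring carbon with both methyl groups, and C2-C5 is the ring's double bond. The chloro member's product has chlorine at C5, and the methoxymethyl member's product has its methoxymethyl group at that atom.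

Both kinds of energy rest on the geometries computed at B3LYP-D3(BJ)/def2-SVP, and the harmonic frequencies are computed there too; both members' barriers are counted from the separated molecules; the level B3LYP-D3(BJ)/def2-SVP and the gas phase apply to every barrier here; a gap is called only where it is larger than 1.0 kcal/mol; 298.15 K and 1 atm, ideal gas, are the conditions of the free energies; from two separated molecules a barrier in free energy also counts the free motion that is lost when the two move as one at the saddle point, which the electronic energy leaves out.

In electronic energy, the chloro member has a barrier of 21.0 kcal/mol and the methoxymethyl member one of 17.8 kcal/mol; between the two lies a gap of 3.2 kcal/mol, the methoxymethyl member being the lower.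

The chloro member's barrier stands at 31.2 kcal/mol and the methoxymethyl member's at 30.3 kcal/mol in free energy, a gap of 0.9 kcal/mol: too close to call.

With the change of the kind of energy the chloro member's barrier moves by +10.2 kcal/mol and the methoxymethyl member's by +12.5 kcal/mol; with its sign, as the methoxymethyl member's barrier less the chloro member's, the gap reads -3.2 kcal/mol and then -0.9 kcal/mol: a move of 2.3 kcal/mol.

Among 66 counted pairs that 59 reactions of the class form, the same change of the kind of energy moves a barrier by 11.6 kcal/mol in the median and a pair's gap by 1.0 kcal/mol, sizes without sign; eight of ten gaps move by 1.9 kcal/mol or less; 57 of the pairs have a gap that is called in electronic energy: in free energy the order is kept in 51 of these, turned round in none and too close to call in 6; this pair is one of those counted.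

As for a further pair of this class, the estimate of the gap in free energy is the gap in electronic energy, to within 1.9 kcal/mol in eight cases of ten; a single barrier is another matter: its median move, 11.6 kcal/mol, is at least twice the gap's, 1.0 kcal/mol; what is counted is what the change of the kind of energy does to a pair's gap, not the error of the harmonic treatment.

For this pair the gap's move is 2.3 kcal/mol: beyond the 1.9 kcal/mol that covers eight cases of ten; the pair's order, called in electronic energy, comes too close to call in free energy.

How often such an estimate holds was counted on some computed cases of the class; for further cases it may hold less often.

On the same geometries the more reliable ωB97M-V/def2-TZVP gives electronic barriers of 29.7 kcal/mol for the chloro member and 25.5 kcal/mol for the methoxymethyl member. In free energy, by the same corrections as above, they become 39.9 kcal/mol for the chloro member and 38.0 kcal/mol for the methoxymethyl member, so there the methoxymethyl member has the lower barrier.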